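`Cl[C:9]([CH:7]=[CH2:11])=[CH2:4].O=C1C=CC(=O)[CH:6]=[C:2]1Br`

C4 and C11, the two ends of the diene `Cl[C:9]([CH:7]=[CH2:11])=[CH2:4]`, each have to form a new bond to a ring carbon of the quinone `O=C1C=CC(=O)[CH:6]=[C:2]1Br`. C9-C4 and C11-C7 drop to single bonds, C7-C9 rises to a double bond, and the ring double bond that receives the diene drops to a single bond. The two new bonds close a six-membered ring.

The quinone offers two ring double bonds. As labelled above it has C2-C6, with bromine on C2. Labelled as `O=C1C=C(Br)C(=O)[CH:3]=[CH:5]1`, the same molecule shows its other one, C3-C5, with hydrogen on both carbons. Each double bond can take the diene two ways round. C11 goes to C5 and C4 to C3 on path 1 and path 2; C11 goes to C3 and C4 to C5 on path 3 and path 4; C11 goes to C2 and C4 to C6 on path 5 and path 6; C11 goes to C6 and C4 to C2 on path 7 and path 8. Path 5, with its labels, is `Cl[C:9]([CH:7]=[CH2:11])=[CH2:4].O=C1C=CC(=O)[CH:6]=[C:2]1Br>>O=C1C=CC(=O)[C@H:6]2[CH2:4][C:9](Cl)=[CH:7][CH2:11][C@@:2]12Br`. Each pairing has two forms: path 1, path 3, path 5 and path 7 are endo, and path 2, path 4, path 6 and path 8 are exo. In all eight the reacting atoms form a ring of six atoms. What does each path look like at its transition state, and what barrier does it have?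

The bond orders are of Wiberg's kind, in the IAO basis, at B3LYP-D3(BJ)/def2-SVP. With that measure, how far have the new bonds come? The transition state is early in all eight paths. Endo path 3 pairs C11 with C3: C11-C3 has covered 32% of the way to its product bond order at the transition state of path 3, and C4-C5 has covered 37% of the way to its product bond order. Endo path 1 pairs C11 with C5: C11-C5 has covered 33% of the way to its product bond order at the transition state of path 1, and C4-C3 has covered 35% of the way to its product bond order. For the exo forms of these two pairings, on average the two forming bonds stand at 34% of their change in bond order at the transition state of path 4, and on average the two forming bonds stand at 34% of their change in bond order at the transition state of path 2.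

How high is each barrier? Unless something else is named, an energy here is an electronic energy at ωB97M-V/def2-TZVP on geometries from B3LYP-D3(BJ)/def2-SVP in the gas phase, and a barrier is counted from the separated molecules. With C11 paired to C5, the endo form has a barrier of 13.3 kcal/mol in electronic energy above the separated molecules at ωB97M-V/def2-TZVP//B3LYP-D3(BJ)/def2-SVP in the gas phase on path 1. The exo form of that pairing comes to a barrier of 16.0 kcal/mol in electronic energy above the separated molecules at ωB97M-V/def2-TZVP//B3LYP-D3(BJ)/def2-SVP in the gas phase on path 2. With C11 paired to C3, the barrier in electronic energy above the separated molecules at ωB97M-V/def2-TZVP//B3LYP-D3(BJ)/def2-SVP in the gas phase on path 4, 15.9 kcal/mol, is higher than that on path 3, 13.0 kcal/mol. Endo path 5 and endo path 7 come next: the barrier in electronic energy above the separated molecules at ωB97M-V/def2-TZVP//B3LYP-D3(BJ)/def2-SVP in the gas phase on path 7, 14.4 kcal/mol, and that on path 5, 14.3 kcal/mol, are about the same. Then exo path 6 and exo path 8: the highest barriers in electronic energy above the separated molecules at ωB97M-V/def2-TZVP//B3LYP-D3(BJ)/def2-SVP in the gas phase in the series are about the same: 18.0 kcal/mol on path 8 and 17.4 kcal/mol on path 6.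

Where do path 3 and path 1 stand to each other? The barrier in electronic energy above the separated molecules at ωB97M-V/def2-TZVP//B3LYP-D3(BJ)/def2-SVP in the gas phase of path 3 and that of path 1 lie 0.3 kcal/mol apart, which counts as about the same. In the calculation, path 3 and path 1 lie too close to name a winner. And the spread over all eight? The calculation finds a range of 5.0 kcal/mol between the lowest and the highest value of the barrier in electronic energy above the separated molecules at ωB97M-V/def2-TZVP//B3LYP-D3(BJ)/def2-SVP in the gas phase in the series.

One question remains, on C2-C6, where one carbon carries bromine and the other hydrogen. Which of the two new bonds has come further when C11 meets C2? On the endo form, C11-C2 has covered 26% of the way to its product bond order at the transition state of path 5, and C4-C6 has covered 46% of the way to its product bond order. C4-C6 is further along than C11-C2 at the transition state of path 5. On the exo form, C11-C2 has covered 28% of the way to its product bond order at the transition state of path 6, and C4-C6 has covered 45% of the way to its product bond order. Put as a fact of that structure, at the transition state of path 6, C11-C2 is less advanced than C4-C6. When C11 meets C6 instead, C11-C6 has covered 42% of the way to its product bond order at the transition state of path 7, and C4-C2 has covered 30% of the way to its product bond order. The exo form of that pairing has these values: C11-C6 has covered 39% of the way to its product bond order at the transition state of path 8, and C4-C2 has covered 33% of the way to its product bond order. Path 5 shows a synchronicity of 0.73 at the transition state of path 5, and path 7 shows a synchronicity of 0.83 at the transition state of path 7.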